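Here is the drawing the forecaster saw, and you see it too: `CC[N:3](/[CH:9]=[N:5]/C(C)(C)C)[C:1](C)=O>>CC/[N:3]=[CH:9]/[N:5](C(C)(C)C)[C:1](C)=O`. At first sight the forecaster pictured a cyclic transition state holding C1, N3, C9 and N5. The step drawn here, read from left to right, is a 1,3-shift of an acyl group between the two nitrogens of an amidine. Read the left side with me. C1 is the carbonyl carbon of the acetyl group, and it sits on N3, which also carries the ethyl group and C9. C9 is double-bonded to N5, and N5 carries the tert-butyl group. On the right, C1-N5 has formed and C1-N3 has broken, N3-C9 has risen to a double bond and C9-N5 has dropped to a single bond.

What would such a ring cost? The forecaster reasoned that bent angles at C9 and long partial bonds at C1 would make it costly to reach. It expected the carbonyl oxygen to take up electron density as C1 became tetrahedral. It also reasoned that N3 would soften the cost of its release by regaining a full double bond to C9. The forecaster argued that no proton relay or catalyst would be there to help.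

And where would the transition state sit? The forecaster judged the step likely to be somewhat uphill, since the acetyl group would end up on the nitrogen carrying the tert-butyl group. It expected C1-N5 to be slightly shorter than C1-N3 at the transition state. Both partial bonds should be long and roughly balanced. The forecaster concluded that the transition state would be central.

Now you turn to the calculation: what follows is electronic energy at ωB97M-V/def2-TZVP on geometries from B3LYP-D3(BJ)/def2-SVP in the gas phase, with each barrier counted from the minimum at the reactant end of the path, wherever nothing else is named. Between the two structures you have read, it places a 6.3 kcal/mol reaction energy between the minima at the two ends of the path, in electronic energy at ωB97M-V/def2-TZVP//B3LYP-D3(BJ)/def2-SVP in the gas phase. How high is the climb? It comes out as a barrier of 37.3 kcal/mol above the minimum at the reactant end of the path, in electronic energy at ωB97M-V/def2-TZVP//B3LYP-D3(BJ)/def2-SVP in the gas phase. The blind forecast of 33.0 kcal/mol for the barrier in electronic energy above the minimum at the reactant end of the path at ωB97M-V/def2-TZVP//B3LYP-D3(BJ)/def2-SVP in the gas phase turned out 4.3 kcal/mol too low.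

Take the breaking bond next, which starts as C1-N3 at 1.41 Å at the reactant end of the path. The optimised structure then has C1-N3 at 1.70 Å at the transition state. The forecast of 1.83 Å for C1-N3 turned out 0.13 Å too long, which counts as a hit. For the forming bond, the product holds C1-N5 at 1.41 Å at the product end of the path, and the computed saddle region has C1-N5 at 1.78 Å at the transition state. The forecast of 1.77 Å for C1-N5 turned out 0.01 Å too short, which counts as a hit. Set side by side, C1-N3 at the transition state, 1.70 Å, is shorter than C1-N5, 1.78 Å. The forecaster's guess that C1-N5 would be the shorter of the two did not hold.

What about the electrons? Here by bond order is meant the Wiberg bond order in the IAO basis, by charge the IAO charge, at B3LYP-D3(BJ)/def2-SVP. The reactant has N5 with a charge of -0.34 e at the reactant end of the path, and the calculation then arrives at N5 with a charge of -0.26 e at the transition state. Its partner nitrogen goes from N3 with a charge of -0.17 e at the reactant end of the path to N3 with a charge of -0.22 e at the transition state. The acyl carbon appears as C1 with a charge of 0.43 e at the reactant end of the path and as C1 with a charge of 0.45 e at the transition state.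

How far has each bond come? The optimised structure has a C1-N5 bond order of 0.54 and a C1-N3 bond order of 0.62. Inside the amidine unit you find an N3-C9 bond order of 1.44 and a C9-N5 bond order of 1.47. C1-N5 has made 48% of its change in bond order, and C1-N3 has made 45% of its change in bond order. At the transition state, C1-N5 and C1-N3 are about equally far along. For the step as a whole, the two forming and breaking bonds have made 46% of their change in bond order on average at the transition state. The blind forecast that the transition state would be central holds: the transition state is central.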